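Two bonds have to change in `Fc1cc(F)c[c:7]([N+:5]#[C-:9])c1>>Fc1cc(F)c[c:7]([C:9]#[N:5])c1`: C7-C9 forms and C7-N5 breaks. The step drawn here, read from left to right, is a rearrangement of an isocyanide to a nitrile. The reactant, `[C-:9]#[N+:5][c:7]1cc(F)cc(F)c1`, is built on a benzene ring of six carbon atoms. Two of these ring carbons carry fluorine, three carry hydrogen, and the remaining one carries the isocyanide group. That remaining carbon is C7, the one ring atom among the labelled atoms. The two ring neighbours of C7 each carry hydrogen, the next carbons round the ring carry the fluorine atoms, and the carbon opposite C7 carries the third hydrogen. The two sides of the ring are alike as drawn, so the two fluorine atoms stand in equivalent positions, and neither is attached to a labelled atom. In the isocyanide group, C7 is bonded to N5, and N5 is joined to C9 by a triple bond. N5 has two neighbours, C7 and C9, and carries a formal positive charge; C9 has one neighbour, N5, and carries a formal negative charge. The molecule as a whole is neutral. What is new in the product, `[N:5]#[C:9][c:7]1cc(F)cc(F)c1`, is the bond from C7 to C9: C7 now bears C9, the triple bond runs from C9 to a terminal N5, and neither atom carries a formal charge. Nothing enters or leaves in the equation as drawn, and reactant and product are isomers. Counted from the reactant at its lowest located minimum: electronic energies, gas phase, geometries from B3LYP-D3(BJ)/def2-SVP throughout. From B3LYP-D3(BJ)/def2-SVP to ωB97M-V/def2-TZVP this step's barrier goes from 42.5 kcal/mol to 37.5 kcal/mol: by -5.0 kcal/mol. Of its class 192 steps are computed alike: for them that move has a median of -5.0 kcal/mol, and eight of ten lie between -5.7 kcal/mol and -4.8 kcal/mol: this step lies inside that span. The barrier at B3LYP-D3(BJ)/def2-SVP with the class's median added came within 0.7 kcal/mol of the barrier at ωB97M-V/def2-TZVP in eight of ten or more of these steps: allow for as much on a next step of the class. For this step the sum is 37.5 kcal/mol and the barrier at ωB97M-V/def2-TZVP 37.5 kcal/mol: 0.0 kcal/mol apart, within the allowance.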